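Let us put the drawn structures on the board: `C(n1nnc2c1ccc(c2)C(O)=O)[CH:1]=[CH2:6].c1cc(ccc1F)[C:3]#[N+:2][O-:4]>>c1(F)ccc(cc1)[C:3]1[CH2:6][C@@H:1](Cn2nnc3c2ccc(c3)C(O)=O)[O:4][N:2]=1`. We read the left side first. C1 and C6 are the two carbons of a terminal alkene, and C1 carries a methylene group that is joined to a ring nitrogen of the fused ring system. That system also bears the carboxylic acid group. The second reactant holds the chain C3, N2, O4, with the fluorophenyl ring on C3. C3-N2 is drawn triple on the left and double on the right, and C6-C1 falls to a single bond. On the right, C6-C3 and C1-O4 are new bonds, and the product carries a five-membered ring.

In kind, the step is a cycloaddition of a nitrile oxide to a terminal alkene.

Suppose we stop here and reason as somebody with these drawings. The forecaster saw the structures, the changing bonds, the method and the questions, but no number. The forecaster judged that the alkene would be an unactivated one. The forecaster reasoned that the linear dipole would have to bend at C3 and N2, and it judged that this distortion would be the main cost. The forecaster argued that an electronic barrier should carry no entropy penalty, and it assumed that dispersion attraction between the partners would lower the barrier somewhat. The forecaster inferred one figure for the barrier from these points and from the intrinsic barrier of simple nitrile oxide additions.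

For the geometry, the forecaster expected C6-C3 to be the shorter forming bond at the transition state, because the terminal carbon should meet the dipole carbon with good orbital overlap. The forecaster reasoned that C1-O4 would be the longer one. It mistakenly thought a carbon-oxygen bond would be longer at a given degree of bonding (at equal bond order it is shorter than a carbon-carbon bond), and it reasoned that the substituent on C1 would count against this bond too.

Now we turn to the calculation.

Behind the coordinates and energies stands OrbMol v2, which is a neural network potential. The potential was built to copy ωB97M-V/def2-TZVPD. A small network taught on related steps at the potential's target DFT level corrected both geometries and energies.

Energies are gas-phase electronic energy, measured from the separate molecules.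

How high is the climb? The computation gives an activation barrier of 10.0 kcal/mol. The blind forecast of 10.0 kcal/mol for the barrier is exactly the calculated value. Between the two sides of the drawing we have a reaction energy of -52.5 kcal/mol between the separated, relaxed molecules of the two sides. The barrier comes from a single initial conformer.

What does the saddle point look like? GFN2-xTB supplied charges and Wiberg bond orders. For the two new bonds we read C6-C3 with a bond order of 0.28 in the transition structure and C1-O4 with a bond order of 0.19. For the bonds present in the reactants we have C6-C1 with a bond order of 1.69, C3-N2 with a bond order of 2.05 and N2-O4 with a bond order of 1.39.

Now we go to the distances, taking the carbon-carbon contact up front. The computed structure shows C6-C3 of length 2.15 Å at the transition state. The guess of 2.24 Å for C6-C3 is 0.09 Å longer than the calculated value. In the product this pair stands at a C6-C3 distance of 1.51 Å at the path's product end.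

The carbon-oxygen pair remains. Here the product shows C1-O4 at 1.44 Å in the path's last minimum, and the saddle point shows C1-O4 of length 2.27 Å at the transition state. The guess of 2.41 Å for C1-O4 is 0.14 Å longer than the calculated value.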